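Every reacting atom in `Clc1ccc([C:5]#[N+:3][S-:2])cc1.CO[C:4]#[C:7]C>>CO[c:4]1[s:2][n:3][c:5](-c2ccc(Cl)cc2)[c:7]1C` can be read off the drawing along with what it carries. In `Clc1ccc([C:5]#[N+:3][S-:2])cc1`, C5 carries a para-chlorophenyl group, attached through one ring carbon with the chlorine opposite that carbon. C5 is joined by a triple bond to N3. N3 bears a formal positive charge and is bonded to S2, which bears a formal negative charge and carries no other group. In `CO[C:4]#[C:7]C`, C4 and C7 are joined by a triple bond. C4 carries a methoxy group through its oxygen, C7 carries a methyl group, and neither of these two carbons bears a hydrogen.

The step drawn here, read from left to right, is a 1,3-dipolar cycloaddition of a nitrile sulfide to an alkyne.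

Which atoms of the two molecules meet? The labels pair S2 with C4 and C5 with C7. The sulfur end of the nitrile sulfide thus meets the alkyne carbon with the methoxy group, and its aryl-bearing carbon meets the alkyne carbon with the methyl group. C5-C7 forms, and S2-C4 forms. These are the two new bonds, and no bond breaks.

What happens to the bonds already present? On the left, C5-N3 and C7-C4 are triple bonds. On the right, neither is triple, and each stands within the ring. The sulfur-nitrogen bond appears on both sides. Nothing leaves, and every atom of the two molecules appears in the single product.

What is new in the product? In `CO[c:4]1[s:2][n:3][c:5](-c2ccc(Cl)cc2)[c:7]1C`, a five-membered ring closes through S2, N3, C5, C7 and C4. S2 now bears C4 as well as N3, and C5 now bears C7 as well as its aryl group.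

Counted from the separated molecules; in this class two molecules meet at the saddle point; all at B3LYP-D3(BJ)/def2-SVP, geometries and harmonic frequencies too, as ideal gases at 298.15 K and 1 atm each. From electronic to Gibbs free energy a barrier adds three changes: zero-point energy, thermal enthalpy, and entropy times minus the temperature. The barrier goes from 10.9 kcal/mol in electronic energy to 24.0 kcal/mol in free energy: by +13.1 kcal/mol. The entropy term alone comes to +12.9 kcal/mol: at the saddle point two molecules move as one unit, and free motion has turned into vibration. In the 337 reactions counted for this class the median correction is +12.0 kcal/mol, four in five from +10.6 kcal/mol to +13.8 kcal/mol; here it lies inside that range. Among these reactions a correction of +12.0 kcal/mol brought the electronic barrier to the one in free energy, within a margin of 1.8 kcal/mol, in at least four cases in five. For this reaction the sum is 22.9 kcal/mol, the computed barrier 24.0 kcal/mol: a gap of 1.1 kcal/mol, inside the margin.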